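In `C/[N:4]=[CH:3]/C.C[CH2:1][CH3:7]>>C[CH:1]=[CH2:7].C[NH:4][CH2:3]C`, each end of the carbon-nitrogen double bond of the imine `C/[CH:3]=[N:4]/C` carries a methyl group: N4 bears one, and C3 bears one beside a single hydrogen. In the other reactant, propane `C[CH2:1][CH3:7]`, C1 is the central methylene carbon, bonded to a methyl group and to C7, and C7 is a terminal methyl carbon. In this step, as in every member of its class, a carbon-hydrogen bond forms, a hydrogen-nitrogen bond forms, two carbon-hydrogen bonds break, a carbon-carbon single bond becomes a double bond and a carbon-nitrogen double bond becomes a single bond; the members are steps that start from two molecules, all from a public data set and recomputed here. The sorting looks at the changing bonds and at which of them share an atom, at nothing beyond in the molecules; the members hold up to 9 non-hydrogen atoms. Two bonds break in propane: C1-H1 at the central carbon and C7-H7 at the terminal carbon, and these two carbons are directly bonded. Two bonds form at the imine: H1-C3 at its carbon and H7-N4 at its nitrogen. C1-C7 rises to a double bond, and C3-N4 drops to a single bond. At the saddle point the reacting atoms form a ring of six atoms: C1, H1, C3, N4, H7 and C7. Propene `[CH2:7]=[CH:1]C` carries its methyl group on C1 and has a methylene end at C7. In the amine `C[CH2:3][NH:4]C`, N4 now bears the former H7 beside its methyl group, and C3 is a methylene carbon bearing the former H1 and a methyl group. Counted from the separated molecules: electronic energies, gas phase, geometries from B3LYP-D3(BJ)/def2-SVP throughout. The barrier of this step: 51.3 kcal/mol at B3LYP/def2-SVP; 45.0 kcal/mol at B3LYP-D3(BJ)/def2-SVP; the move, -6.3 kcal/mol. The class's own record, 54 steps computed alike: a median move of -5.8 kcal/mol, eight of ten from -6.6 kcal/mol to -4.8 kcal/mol: this step lies inside that span. Take the barrier at B3LYP/def2-SVP of a next step computed alike and add the median of its class; the barrier at B3LYP-D3(BJ)/def2-SVP should lie within 1.0 kcal/mol of that: of the steps counted, eight of ten or more bear that out. Taken as it is, this step's barrier at B3LYP/def2-SVP misses the one at B3LYP-D3(BJ)/def2-SVP by 6.3 kcal/mol; with the median added it reads 45.5 kcal/mol and misses by 0.5 kcal/mol: within the allowance. This step is itself among the 54 steps counted.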